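What the forecaster has in front of it is what we have on the board before anyone opens a computer: the two structures, the bonds that change, the level, the medium and the question, and no number of the calculation at all. Let us write the step down: `FC(F)(F)/[C:8](=[CH:9]/[C:7](c1ncco1)=[O:6])[O:2][SiH3:1]>>FC(F)(F)[C:8](/[CH:9]=[C:7](/c1ncco1)[O:6][SiH3:1])=[O:2]`.

We read it from left to right. On the left, Si1 carries three hydrogens and is bonded to O2, and O2 is bonded to C8, the carbon that bears the trifluoromethyl group. C8 is double-bonded to C9, C9 is joined to C7, and C7 bears the oxazolyl ring and the carbonyl oxygen O6. On the right, Si1 is bonded to O6, and O2 is a carbonyl oxygen on C8. At silicon, O6-Si1 forms and O2-Si1 breaks. Along the chain, C7-C9 rises to a double bond, C8-O2 rises to a double bond, O6-C7 drops to a single bond and C9-C8 drops to a single bond.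

The step drawn here, read from left to right, is a 1,5-shift of a silyl group between the two oxygens of a silyl enol ether of a 1,3-dicarbonyl compound.

Now we take up the forecaster's reasoning. The forecaster reasoned that silicon would readily expand its coordination and could be bound to two oxygens at once. It pictured a trigonal-bipyramidal silicon at the transition state with both oxygens in axial positions and the three hydrogens equatorial. The forecaster thought that the carbon chain would stay planar and conjugated throughout. It assumed that the small silyl group would add no burden of its own. The barrier should then lie beneath that of a comparable carbon migration.

The forecaster argued that the trifluoromethyl group on C8 would pull electron density from O2 and make that oxygen a better leaving partner for silicon. It reasoned that the oxazolyl ring on C7 would leave O6 a moderate acceptor. The forecaster judged the two ends to be fairly balanced electronically. A shift between two such ends should have a nearly symmetric transition state. The forecaster concluded that both partial bonds to silicon would be stretched to similar lengths and that the transition state would stand central between reactant and product.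

Now we turn to the calculation. Before any energy goes on the board, barriers are counted from the reactant at its lowest located minimum; unless something else is named they are given in electronic energy, in the gas phase, at ωB97M-V/def2-TZVP//B3LYP-D3(BJ)/def2-SVP. We start with the two ends of the step and write down a reaction energy of 1.8 kcal/mol in electronic energy between the separate, relaxed molecules of the two sides at ωB97M-V/def2-TZVP//B3LYP-D3(BJ)/def2-SVP in the gas phase.

How high is the pass between them? The calculation finds a barrier in electronic energy above the reactant at its lowest located minimum at ωB97M-V/def2-TZVP//B3LYP-D3(BJ)/def2-SVP in the gas phase that comes to 7.4 kcal/mol. The blind forecast of 15.0 kcal/mol for the barrier in electronic energy above the reactant at its lowest located minimum at ωB97M-V/def2-TZVP//B3LYP-D3(BJ)/def2-SVP in the gas phase came out 7.6 kcal/mol too high.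

Let us look at the saddle point itself. The optimised structure has a single imaginary frequency of 246i cm-1, and the path runs in one stage. The old bond to silicon comes with O2-Si1 at 1.72 Å at the reactant end of the path and O2-Si1 at 1.92 Å at the transition state. The forecast of 1.96 Å for O2-Si1 came out 0.04 Å too long, which counts as a hit. The new bond to silicon comes with O6-Si1 at 1.72 Å at the product end of the path and O6-Si1 at 1.93 Å at the transition state. The forecast of 1.94 Å for O6-Si1 came out 0.01 Å too long, which counts as a hit. Placed side by side on the board, O6-Si1 at the transition state, 1.93 Å, and O2-Si1, 1.92 Å, are about the same.

Lengths are one measure, and bond orders and charges are another. Here the bond orders are of Wiberg's kind, in the IAO basis and the charges are IAO charges, at B3LYP-D3(BJ)/def2-SVP. The two bonds to silicon carry an O6-Si1 bond order of 0.45 at the transition state and an O2-Si1 bond order of 0.45. Along the chain we read a C7-C9 bond order of 1.29 and a C8-O2 bond order of 1.39. Next to them we write an O6-C7 bond order of 1.40 and a C9-C8 bond order of 1.41.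

The oxygen that silicon leaves has -0.52 e on O2 at the reactant end of the path and -0.45 e on O2 at the transition state. For the oxygen that receives silicon we have -0.42 e on O6 at the reactant end of the path and -0.45 e on O6 at the transition state. Silicon itself has 0.87 e on Si1 at the reactant end of the path and 0.84 e on Si1 at the transition state.

We then look at the motion over the saddle. Of the stretching of the two forming and breaking bonds in the imaginary mode, O6-Si1 makes up 52%, and of the stretching of the two forming and breaking bonds in the imaginary mode, O2-Si1 makes up 48%.

How far have the two bonds come? O6-Si1 stands at 60% of its change in bond order at the transition state, and O2-Si1 stands at 40% of its change in bond order. The two forming and breaking bonds have made 50% of their change in bond order on average, with a synchronicity of 0.80 at the transition state. On the position of the transition state, the blind forecast that the transition state would be central holds: the saddle point is central.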